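Two reactions stand side by side in this case: the cyclopropyl member, `C[C:5]#[CH:1].C1CC1[S:6][OH:7]>>C/[CH:5]=[CH:1]/[S@:6](C1CC1)=[O:7]`, and the 3-pyridyl member, `C[C:5]#[CH:1].c1cncc([S:6][OH:7])c1>>C/[CH:5]=[CH:1]/[S@@:6](c1cccnc1)=[O:7]`.

Each of the two reactions drawn here, read from left to right, is a syn addition of a sulfenic acid to an alkyne over five centres, giving the vinyl sulfoxide.

The single change between the two structures is the group on S6. In the cyclopropyl member it is a three-membered carbon ring, bonded through one ring carbon; in the 3-pyridyl member it is a pyridine ring, bonded through a carbon that has one ring carbon between it and the ring nitrogen. This group sits directly on S6, a reacting atom. The alkyne is propyne in both members: C1 is its terminal carbon and bears a hydrogen, C5 bears a methyl group, and C5-C1 is the triple bond. In the sulfenic acid, S6 carries the ring and O7, and O7 carries H7. In both members two bonds form, C5-H7 and C1-S6, and one breaks, O7-H7. C5-C1 is drawn as a double bond in the product, and the link between sulfur and oxygen, single in the acid, is drawn double. In each product the methyl group and S6 stand trans across C5-C1, and S6, bonded to O7, C1 and the ring, is a stereocentre.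

Which barrier is the lower is said only for gaps over 1.0 kcal/mol; electronic energy and the gas phase apply to every barrier here; no structure is optimised anew for either level: the geometries are those of B3LYP-D3(BJ)/def2-SVP; the two barriers have the same kind of zero: the separated molecules.

At B3LYP-D3(BJ)/def2-SVP the calculation gives 11.8 kcal/mol for the cyclopropyl member and 12.3 kcal/mol for the 3-pyridyl member: 0.5 kcal/mol apart, and so too close to call.

At ωB97M-V/def2-TZVP one finds a barrier of 19.0 kcal/mol for the cyclopropyl member and of 17.6 kcal/mol for the 3-pyridyl member; the 3-pyridyl member's is the lower by 1.4 kcal/mol.

With the change of level the cyclopropyl member's barrier moves by +7.2 kcal/mol and the 3-pyridyl member's by +5.3 kcal/mol; the gap, the 3-pyridyl member's barrier less the cyclopropyl member's, goes from +0.5 kcal/mol to -1.4 kcal/mol: a move of 1.9 kcal/mol.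

Across 274 counted pairs of 197 reactions in this class, by size, the median move is 6.2 kcal/mol for a barrier and 0.3 kcal/mol for a gap, and eight gaps of ten move by 0.8 kcal/mol or less; where the gap is called at B3LYP-D3(BJ)/def2-SVP, in 119 pairs, the order holds at ωB97M-V/def2-TZVP in 107, turns in none and is too close to call in 12; the count takes in this pair too.

When a further pair of the class is taken up, the estimate of the gap at ωB97M-V/def2-TZVP is the gap at B3LYP-D3(BJ)/def2-SVP, to within 0.8 kcal/mol in eight cases of ten; the barriers themselves move at least twice as far: 6.2 kcal/mol in the median against 0.3 kcal/mol; these numbers leave aside how near either level comes to the truth.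

Here the gap moves by 1.9 kcal/mol, which is beyond the allowance of 0.8 kcal/mol; and an order that cannot be called at B3LYP-D3(BJ)/def2-SVP is called at ωB97M-V/def2-TZVP: the lower barrier is the 3-pyridyl member's.

How often such an estimate holds was counted on some computed cases of the class; for further cases it may hold less often.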